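The groups on the reacting atoms can be read off the drawn reaction `CC(=O)c1ccc([S@@:6](=O)[O:7][CH2:2][CH:4]=[CH2:1])cc1>>CC(=O)c1ccc([S:6](=O)([CH2:1][CH:4]=[CH2:2])=[O:7])cc1`. On the left, sulfur S6 bears a doubly bonded oxygen, a benzene ring with an acetyl group para to S6, and the singly bonded oxygen O7, and S6 is drawn with a defined configuration. O7 carries an allyl chain: the methylene carbon C2, then the methine carbon C4, then the terminal methylene carbon C1, which is doubly bonded to C4. As drawn, from left to right, this step is a [2,3] rearrangement of an allyl sulfinate to an allyl sulfone. The allyl chain is attached through opposite ends in the two structures. C2-O7 breaks and C1-S6 forms, so the chain leaves oxygen and is bound to sulfur through its other end. C4-C2 rises to a double bond, C1-C4 drops to a single bond, and O7-S6 rises to a double bond. In the product, S6 bears two doubly bonded oxygens, the aryl ring and the methylene carbon C1, and with two like oxygens it carries no drawn configuration; C2 is now the terminal methylene carbon of the alkene. The reacting atoms form a ring of five atoms at the saddle point. Electronic energies in the gas phase, barriers from the reactant at its lowest located minimum; both levels on geometries from B3LYP-D3(BJ)/def2-SVP. The barrier of this step: 33.3 kcal/mol at B3LYP-D3(BJ)/def2-SVP; 27.4 kcal/mol at B3LYP-D3(BJ)/def2-TZVP; the move, -5.9 kcal/mol. In its class the 98 steps computed alike have a median move of -7.1 kcal/mol; eight of ten are found in the span from -7.8 kcal/mol to -6.1 kcal/mol: this step lies over the upper end of that span. What carries over to a next step computed alike is the barrier at B3LYP-D3(BJ)/def2-SVP plus the class's median, with an allowance of 1.0 kcal/mol, as an estimate of the barrier at B3LYP-D3(BJ)/def2-TZVP: in eight of ten cases or more a counted step stayed within the allowance. Left as it stands, this step's 33.3 kcal/mol at B3LYP-D3(BJ)/def2-SVP lies 5.9 kcal/mol from its barrier at B3LYP-D3(BJ)/def2-TZVP; the class's median added gives a sum of 26.2 kcal/mol, 1.2 kcal/mol away: outside the allowance. This step is one of the 98 steps counted.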